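`COC(=O)[C:8](S(C)(=O)=O)=[N+:3]=[N-:4].c1cc([C:5]#[CH:6])ccn1`

The bonds C8-C5 and N4-C6 have to be made in `COC(=O)[C:8](S(C)(=O)=O)=[N+:3]=[N-:4].c1cc([C:5]#[CH:6])ccn1>>COC(=O)[C@@:8]1(S(C)(=O)=O)[N:3]=[N:4][CH:6]=[C:5]1c1ccncc1`, while C8-N3 drops to a single bond and C5-C6 drops to a double bond. As drawn, from left to right, this step is a 1,3-dipolar cycloaddition of a diazo compound to an alkyne. The diazo compound is `COC(=O)[C:8](=[N+:3]=[N-:4])S(C)(=O)=O`. Its C8 bears a hydrogen at neither side: it carries a methyl ester group and a methylsulfonyl group, and its third link is a double bond to N3. N3 is in turn double-bonded to the terminal N4, and the two nitrogens hold the formal charges, plus on N3 and minus on N4. The alkyne is `[CH:6]#[C:5]c1ccncc1`, a terminal alkyne. Its C6 bears a hydrogen, its C5 bears a pyridine ring, attached para to the ring nitrogen, and C5 and C6 are joined by a triple bond. The pairing as drawn joins each end of the chain C8, N3, N4 to one alkyne carbon: C8 goes to C5, the carbon with the pyridine ring, and N4 goes to C6, the carbon with the hydrogen. N3-N4 is drawn as a double bond on both sides of the arrow. The ester group, the methylsulfonyl group and the pyridine ring stay intact as drawn. The product, `COC(=O)[C@@:8]1(S(C)(=O)=O)[N:3]=[N:4][CH:6]=[C:5]1c1ccncc1`, holds a new five-membered ring of C8, N3, N4, C6 and C5 and carries formal charges on none of its atoms. Its C8 is now a saturated stereocentre with four different neighbours: the ester group, the methylsulfonyl group, N3 and C5. Geometries from B3LYP-D3(BJ)/def2-SVP; on them electronic energies in the gas phase, barriers from the separated molecules. 13.2 kcal/mol at B3LYP-D3(BJ)/def2-SVP, 21.3 kcal/mol at ωB97M-V/def2-TZVP: this step's barrier moves by +8.1 kcal/mol between the two. Its class, 226 steps computed alike, has a median of +3.7 kcal/mol for that change, with eight of ten from +2.8 kcal/mol to +6.4 kcal/mol: this step lies over the upper end of that span. The barrier at B3LYP-D3(BJ)/def2-SVP with the class's median added came within 2.7 kcal/mol of the barrier at ωB97M-V/def2-TZVP in eight of ten or more of these steps: allow for as much on a next step of the class. This step's own sum, 16.9 kcal/mol, misses its barrier at ωB97M-V/def2-TZVP by 4.4 kcal/mol: more than the allowance.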